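`O=[N+]([O-])/[CH:6]=[CH:4]/[CH:3]=[CH2:2].O=[N+]([O-])[C:5]#[C:1]C(F)(F)F`

Look at what is drawn. The alkyne `O=[N+]([O-])[C:5]#[C:1]C(F)(F)F` carries a nitro group on C5 and a trifluoromethyl group on C1, both directly on the triple bond. The other partner is a four-carbon chain with a methylene end at C2, then C3 and C4, and at its other end C6, which holds the group we vary. Here is the nitro member: `O=[N+]([O-])/[CH:6]=[CH:4]/[CH:3]=[CH2:2].O=[N+]([O-])[C:5]#[C:1]C(F)(F)F>>O=[N+]([O-])[C@@H:6]1[CH:4]=[CH:3][CH2:2][C:5]([N+](=O)[O-])=[C:1]1C(F)(F)F`. And here is the ethyl member: `CC/[CH:6]=[CH:4]/[CH:3]=[CH2:2].O=[N+]([O-])[C:5]#[C:1]C(F)(F)F>>CC[C@@H:6]1[CH:4]=[CH:3][CH2:2][C:5]([N+](=O)[O-])=[C:1]1C(F)(F)F`.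

Which bonds change? Two bonds form, C2-C5 and C6-C1, and the reacting atoms make a ring of six atoms at the transition state. C3-C4 rises to a double bond, C2-C3 and C4-C6 each drop to a single bond, and the alkyne's triple bond becomes a double bond. So where does the varied group sit? Directly on C6, an atom that gains a bond, and that bond goes to C1, the carbon bearing the trifluoromethyl group.

What would you expect from the structures alone? The forecaster reasoned that the two groups on the alkyne would make it strongly electron-poor. It reasoned that the diene would have to donate electron density from its filled frontier orbital into the alkyne's empty orbital. An ethyl group on C6 should push that filled orbital up and shrink the gap between the two orbitals. A nitro group should pull it down and widen that gap, and two electron-poor partners would mismatch. The forecaster expected the ethyl member to have the lower barrier and it guessed the size of the difference.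

The setting, unless another is named: electronic energy, ωB97M-V/def2-TZVP//B3LYP-D3(BJ)/def2-SVP, the gas phase, with a barrier measured from the separated molecules. The blind forecast that the ethyl member would have the lower barrier holds: the barrier in electronic energy above the separated molecules at ωB97M-V/def2-TZVP//B3LYP-D3(BJ)/def2-SVP in the gas phase for the nitro member, 14.1 kcal/mol, is higher than that for the ethyl member, 8.2 kcal/mol. As for the size of that difference, the blind forecast of 6.0 kcal/mol for the gap by which the ethyl member would lie below the other, both barriers taken in electronic energy above the separated molecules at ωB97M-V/def2-TZVP//B3LYP-D3(BJ)/def2-SVP in the gas phase, came out 0.1 kcal/mol too large, which counts as a hit. In the calculation, with a nitro group in place of the ethyl group on C6, the barrier in electronic energy above the separated molecules at ωB97M-V/def2-TZVP//B3LYP-D3(BJ)/def2-SVP in the gas phase of the nitro member lies 5.9 kcal/mol above that of the ethyl member.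

What do the two transition states look like? The bond orders are of Wiberg's kind, in the IAO basis and the charges are IAO charges, at B3LYP-D3(BJ)/def2-SVP. The transition state is early in both members. Start at the varied atom, where C6-C1 forms, then move to C2-C5 at the other end of the chain. Look too at the charges on C6 and C5. The two members are about the same in the share of its change in bond order that C2-C5 has made, the share of its change in bond order that C6-C1 has made, the charge on C6 and the charge on C5, all at the transition state.

Where do the members differ, then? Go to the methylene end of the chain, where the charge on C2 at the transition state of the ethyl member, -0.26 e, is more negative than that at the transition state of the nitro member, -0.22 e. Now cross to the carbon bearing the trifluoromethyl group, where the charge on C1 at the transition state of the nitro member, -0.08 e, is more positive than that at the transition state of the ethyl member, -0.11 e.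

And where does the step end? Each member closes a six-membered ring, `O=[N+]([O-])C1=C(C(F)(F)F)[C@H]([N+](=O)[O-])C=CC1` for nitro and `CC[C@@H]1C=CCC([N+](=O)[O-])=C1C(F)(F)F` for ethyl. For the energy of the whole step, the reaction energy in electronic energy between the separate, relaxed molecules of the two sides at ωB97M-V/def2-TZVP//B3LYP-D3(BJ)/def2-SVP in the gas phase for the nitro member, -81.0 kcal/mol, is higher than that for the ethyl member, -86.0 kcal/mol. Now set a second pair of barriers beside the first: the barrier in electronic energy above the separated molecules at B3LYP-D3(BJ)/def2-SVP in the gas phase for the ethyl member, 2.5 kcal/mol, is lower than that for the nitro member, 8.5 kcal/mol.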